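`CCC[CH2:9][OH:3].N#CC[N:4]=[CH2:7]>>CCC[CH:9]=[O:3].N#CC[NH:4][CH3:7]`

`CCC[CH2:9][OH:3].Fc1cc(F)cc([N:4]=[CH2:7])c1>>CCC[CH:9]=[O:3].Fc1cc(F)cc([NH:4][CH3:7])c1`

Read from left to right, both reactions drawn here are of one class: each is an uncatalysed transfer of two hydrogens from an alcohol to an imine.

Both the cyanomethyl member and the 3,5-difluorophenyl member start from the same alcohol, butanol, `CCC[CH2:9][OH:3]`, and both give the same aldehyde, butanal, `CCC[CH:9]=[O:3]`. In the alcohol, C9 carries O3, H9, a second hydrogen and a propyl chain, and O3 carries H3. The other reactant in each case is an imine whose terminal methylene carbon, C7, is doubly bonded to N4. The same bonds change as drawn in both reactions. H9-C9 breaks and H9-C7 forms, which places H9 on C7. O3-H3 breaks and H3-N4 forms, which places H3 on N4. C9-O3 rises to a double bond, and C7-N4 drops to a single bond.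

The one group that is changed stands directly on N4, an atom that forms a new bond in the reaction. In the cyanomethyl member, `[CH2:7]=[N:4]CC#N`, N4 is bonded to a methylene carbon, and that carbon bears the cyano group. In the 3,5-difluorophenyl member, `[CH2:7]=[N:4]c1cc(F)cc(F)c1`, N4 is bonded to a carbon of a phenyl ring, and the two fluorine atoms stand on the ring positions meta to that carbon. No bond within the changed group forms or breaks. The nitrogen product in each case is a secondary amine in which N4 carries the former H3, a methyl group built from C7, and the changed group: `CNCC#N` in the cyanomethyl member and `CNc1cc(F)cc(F)c1` in the 3,5-difluorophenyl member.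

One set of geometries, from the gas phase, serves both media; a barrier means, for both members, the height above the separated molecules; all barriers here are electronic energies from one level, B3LYP-D3(BJ)/def2-SVP; no lower barrier is named where the two lie within 1.0 kcal/mol.

In the gas phase the calculation gives 17.2 kcal/mol for the cyanomethyl member and 14.2 kcal/mol for the 3,5-difluorophenyl member: the two lie 3.0 kcal/mol apart, and the 3,5-difluorophenyl member has the lower barrier.

The cyanomethyl member's barrier stands at 18.4 kcal/mol and the 3,5-difluorophenyl member's at 15.3 kcal/mol in a conductor-like polarizable continuum model of toluene; the 3,5-difluorophenyl member's is the lower by 3.1 kcal/mol.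

Between the gas phase and the conductor-like model of toluene the two barriers move by +1.2 kcal/mol (the cyanomethyl member) and +1.1 kcal/mol (the 3,5-difluorophenyl member); the gap, the 3,5-difluorophenyl member's barrier less the cyanomethyl member's, goes from -3.0 kcal/mol to -3.1 kcal/mol: a move of 0.1 kcal/mol.

Among 192 counted pairs that 189 reactions of the class form, 0.8 kcal/mol is the median size of a barrier's move and 0.2 kcal/mol that of a gap's; eight of ten gaps move by 0.4 kcal/mol or less; of the 103 pairs with a called gap in the gas phase the order is the same in the conductor-like model of toluene for 88, the other way round for none and too close to call for 15; this pair is one of those counted.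

Turning to a further pair of the class, the gap in the gas phase stands for the gap in the conductor-like model of toluene, give or take 0.4 kcal/mol in eight cases of ten; a single barrier is another matter: its median move, 0.8 kcal/mol, is at least twice the gap's, 0.2 kcal/mol; the 0.4 kcal/mol comes from the spread of the gaps' moves and says nothing of the error of the continuum model.

For this pair the gap's move is 0.1 kcal/mol: within the 0.4 kcal/mol that covers eight cases of ten; and the order stands: the lower barrier is the 3,5-difluorophenyl member's in the gas phase and in the conductor-like model of toluene.

How often such an estimate holds was counted on some computed cases of the class; for further cases it may hold less often.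

B3LYP-D3(BJ)/def2-SVP puts the gas-phase barriers too low: on the same geometries ωB97M-V/def2-TZVP gives 27.6 kcal/mol for the cyanomethyl member and 25.2 kcal/mol for the 3,5-difluorophenyl member.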